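Notes to self, reading straight off the drawing: `CC[C:3](C)=[N+:9]=[N-:6].O=C(C(F)(F)F)[CH:5]=[CH2:7]>>CC[C@:3]1(C)[N:9]=[N:6][CH2:7][C@@H:5]1C(=O)C(F)(F)F`. C3, the carbon end of the diazo partner, carries a methyl group and an ethyl group and has no hydrogen. It is double-bonded to N9, which bears the formal plus charge, and N9 is double-bonded to the terminal N6, which bears the formal minus charge. On the other partner, C5 carries one hydrogen and the trifluoroacetyl group, a ketone whose carbonyl carbon also holds the trifluoromethyl group. C7 is the methylene end of the carbon-carbon double bond.

Now the product, `CC[C@:3]1(C)[N:9]=[N:6][CH2:7][C@@H:5]1C(=O)C(F)(F)F`. It has one ring of five atoms. Walking round it: C3 to N9, N9 to N6, N6 to C7, C7 to C5, and C5 back to C3. So the ends of the chain C3, N9, N6 have closed onto the two alkene carbons. C3-C5 forms and N6-C7 forms. C3-N9 drops to a single bond, and C5-C7 drops to a single bond. Note the orientation: C3 bonds to the carbon with the ketone on it, and the terminal nitrogen bonds to the methylene end. That puts the two substituted carbons, C3 and C5, next to each other in the ring, with C7 between C5 and N6. The formal charges are gone in the product. C3 now holds four different groups, and so does C5, so the product has two stereocentres.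

At the saddle point the reacting atoms form a ring of five, and the ketone's carbonyl group is s-cis to the reacting double bond beside it. How high is the barrier of this step?

No structure was relaxed in a solvent: each number there rests on single points at the gas-phase geometries and is set against the gas phase; energies are electronic, at B3LYP-D3(BJ)/def2-SVP, the barrier counted from the complex of the two partners; 0.5 kcal/mol or less counts as about the same. For this step the calculation gives a barrier of 9.3 kcal/mol in the gas phase. The ethyl and methyl groups on C3 stand unchanged in the product. Acetonitrile lowers the barrier by 1.3 kcal/mol in the conductor-like model and lowers it by 1.4 kcal/mol in SMD. The trifluoroacetyl group stays whole on C5. Toluene lowers the barrier by 0.7 kcal/mol in the conductor-like model and lowers it by 0.6 kcal/mol in SMD. In the conductor-like model the barrier comes out 0.6 kcal/mol lower in acetonitrile than in toluene. Charges are IAO charges. The labelled atoms are C3, N9 and N6 of the diazo unit and C5 and C7 of the carbon-carbon double bond: C3-C5 and N6-C7 are the new bonds, and C3-N9 and C5-C7 each drop to a single bond. Signs aside, the labelled atoms bear about as much charge at the transition state as at the reactant end of the path. In every 100 steps computed alike whose labelled atoms bear about as much charge, signs aside, at the transition state, acetonitrile in the conductor-like model lowers the barrier in 51, raises it in 16 and leaves it about the same in 33: this step belongs to the 51 with the lower barrier; in SMD acetonitrile lowers this step's barrier.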